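`c1csc([C:3]#[N+:4][O-:7])c1.O=C1CC[CH:1]=[C:2]1Br`

How much does the barrier of this step differ from one level of theory to the next?

Let us begin with the ring of atoms in which the bonds change. At the saddle point it has five atoms, C3, N4 and O7 from one molecule and C1 and C2 from the other, in the reaction `c1csc([C:3]#[N+:4][O-:7])c1.O=C1CC[CH:1]=[C:2]1Br>>O=C1CC[C@@H:1]2[O:7][N:4]=[C:3](c3cccs3)[C@:2]12Br`.

The step drawn here, read from left to right, is a 1,3-dipolar cycloaddition of a nitrile oxide to an alkene.

Now read the drawing slowly. C3 carries the thiophene ring, and N4 stands between C3 and O7, with a formal plus charge on N4 and a formal minus charge on O7. The other molecule is a cyclic ketone: C2 carries the bromine atom and is bonded to the carbonyl carbon, while C1 carries a hydrogen atom. Two bonds form, C3-C2 and O7-C1. C2-C1 drops to a single bond. C3-N4 is a triple bond on the left of the arrow and a double bond on the right.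

The saddle point and the minima on both sides were optimised at B3LYP-D3(BJ)/def2-SVP, and each other level here is a single point on those geometries. Two questions are open. What does going from the geometry's own level to each other level do to the barrier? And how high is the barrier at each level?

Unless something else is named, barriers are counted from the separated molecules and given in electronic energy, in the gas phase, at B3LYP-D3(BJ)/def2-SVP.

Take the level on the same basis set to begin with: with B3LYP-D3(BJ)/def2-SVP as the reference, PBE0-D3(BJ)/def2-SVP//B3LYP-D3(BJ)/def2-SVP moves the barrier, counted from the separated molecules, by no more than 0.7 kcal/mol, in electronic energy in the gas phase: the two values count as about the same. The next level differs in both functional and basis set, and with B3LYP-D3(BJ)/def2-SVP as the reference, ωB97M-V/def2-TZVP//B3LYP-D3(BJ)/def2-SVP gives a barrier, counted from the separated molecules, that is 4.3 kcal/mol higher, in electronic energy in the gas phase. The remaining level also differs in both, and with B3LYP-D3(BJ)/def2-SVP as the reference, ωB97X-D/def2-TZVP//B3LYP-D3(BJ)/def2-SVP gives a barrier, counted from the separated molecules, that is 8.8 kcal/mol higher, in electronic energy in the gas phase.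

Now for the barriers themselves, with the levels in that order. With the saddle point and the minima on both sides kept as optimised at B3LYP-D3(BJ)/def2-SVP, the barrier in electronic energy above the separated molecules in the gas phase comes to 5.8 kcal/mol at B3LYP-D3(BJ)/def2-SVP, 6.5 kcal/mol at PBE0-D3(BJ)/def2-SVP, 10.1 kcal/mol at ωB97M-V/def2-TZVP and 14.6 kcal/mol at ωB97X-D/def2-TZVP.

What about the step as a whole, from the two separate molecules to the product?

The calculation gives a -40.6 kcal/mol reaction energy at B3LYP-D3(BJ)/def2-SVP in the gas phase, in electronic energy, between the separate, relaxed molecules of the two sides. Next comes a -46.1 kcal/mol reaction energy at PBE0-D3(BJ)/def2-SVP//B3LYP-D3(BJ)/def2-SVP in the gas phase, in electronic energy, between the separate, relaxed molecules of the two sides. The third value is a -46.2 kcal/mol reaction energy at ωB97M-V/def2-TZVP//B3LYP-D3(BJ)/def2-SVP in the gas phase, in electronic energy, between the separate, relaxed molecules of the two sides. The fourth is a -39.9 kcal/mol reaction energy at ωB97X-D/def2-TZVP//B3LYP-D3(BJ)/def2-SVP in the gas phase, in electronic energy, between the separate, relaxed molecules of the two sides.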